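Let us put the reaction on the board, with the reacting atoms labelled: `c12c(cc(cc1F)F)n(C[CH:7]=[CH2:8])c(n2)-c1ccc(-n2cncn2)cc1.c1cc(ccc1F)[C:1]#[N+:2][O-:6]>>c1c(ccc(-c2nc3c(cc(F)cc3F)n2C[C@@H:7]2[CH2:8][C:1](=[N:2][O:6]2)c2ccc(F)cc2)c1)-n1cncn1`.

The forecaster thought the alkene would be essentially unactivated, because a methylene group would stand between it and the azole nitrogen. The para-fluorophenyl group on the dipole was expected to change the reactivity little. The forecaster reasoned that bending the linear dipole should cost energy and that a large exothermicity should help. The forecaster judged that small partners of this family would give a barrier above its final figure. It reasoned that the large, polarizable, aromatic substrate would gain dispersion and dipolar contact with the fluorophenyl ring at the saddle point. The forecaster argued that this attraction should lower the value, since an electronic energy would carry no entropy or zero-point penalty. For the geometry, the forecaster reasoned that bonding between the carbon termini should run ahead, because the overlap of the two carbons would be favourable and the terminal carbon would be unhindered. It reasoned that the oxygen should approach C7 at a longer distance, and, mistakenly, that its compact orbitals would also favour a longer separation, when in fact compact orbitals need a closer approach to overlap.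

Now we leave the forecast and read the board for ourselves. In kind, the step is a cycloaddition of a nitrile oxide to a terminal alkene. In the reactants, C7 and C8 are the alkene carbons, with C8 the terminal one, and C1, N2 and O6 make up the nitrile oxide. In the product we find the new bonds C8-C1 and C7-O6. There C8-C7 becomes single, and the triple bond C1-N2 of the reactant is drawn as a double bond. The product carries a five-membered ring with one nitrogen and one oxygen in it.

We need to agree on our terms before any energy goes up. The neural network potential OrbMol v2 gave coordinates and energies. The potential stands in for ωB97M-V with def2-TZVPD. A small network trained on related steps at the potential's target DFT level corrected geometries and energies alike. Counting starts at the separate molecules, in gas-phase electronic energy.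

We begin with the overall balance of the step, which comes out as a -54.7 kcal/mol reaction energy, between the separated, relaxed molecules of the two sides. How high is the saddle point? The reactants face an activation barrier of 7.9 kcal/mol. The blind guess of 10.0 kcal/mol for the barrier lies 2.1 kcal/mol over the calculated value. A single starting conformer lies behind the barrier.

What does the saddle point look like? GFN2-xTB supplied charges and Wiberg bond orders. Between the atoms that become bonded, we read C8-C1 with a bond order of 0.28 in the transition structure and C7-O6 with a bond order of 0.20. Among the bonds present in the reactants, we write down C8-C7 with a bond order of 1.67, C1-N2 with a bond order of 2.08 and N2-O6 with a bond order of 1.36. Between the two molecules, the substrate has given up electron density at the transition state, and the fluorophenyl nitrile oxide has taken up electron density at the saddle point.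

That leaves the distances on our board. The new carbon-carbon bond shows C8-C1 at 1.51 Å at the end of the path and a C8-C1 distance of 2.15 Å at the saddle. The forecast of 2.25 Å for C8-C1 is 0.10 Å longer than the calculated value. Turning to the new carbon-oxygen bond, we have C7-O6 of length 1.44 Å at the end of the path and a C7-O6 distance of 2.26 Å at the saddle point. The guess of 2.40 Å for C7-O6 is 0.14 Å longer than the calculated value.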